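I begin with what is drawn. The dipole is `C=C/[CH:5]=[N+:6](\C)[CH2-:7]`. C5 carries the vinyl group, C7 is a bare methylene end, and N6 between them carries a methyl group. The alkyne partner is `CS[C:8]#[CH:4]`. C8 carries the methylthio group and C4 carries just a hydrogen. The second member has the ethyl group on C8 in its place: `CC[C:8]#[CH:4]`. The two members differ in that one group and in nothing else. The whole step, drawn for the methylthio member, is `C=C/[CH:5]=[N+:6](\C)[CH2-:7].CS[C:8]#[CH:4]>>C=C[C@@H:5]1[N:6](C)[CH2:7][CH:4]=[C:8]1SC`. Two bonds form, C5-C8 and C7-C4. C5-N6 drops to a single bond, and C4-C8 drops from a triple to a double bond. The product `C=C[C@H]1C(SC)=CCN1C` has a five-membered ring. The varied group therefore sits on an atom that gains a bond.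

Now I take up a forecast made from the structures alone. The forecaster reasoned that the dipole is electron-rich, so its filled orbital would feed the empty orbital of the alkyne. The forecaster thought an ethyl group would do little for that accepting orbital. The forecaster reasoned that sulfur would accept density and would lower the accepting orbital of the triple bond. It reasoned that sulfur would also stabilize negative character developing on C8. The sulfur lone pairs might push some density into the triple bond, but the forecaster judged that the stabilizing effects would outweigh this. The forecaster therefore expected the methylthio alkyne to have the lower barrier, and it guessed a size for the gap.

Energies are given in electronic energy at ωB97M-V/def2-TZVP//B3LYP-D3(BJ)/def2-SVP in the gas phase, unless something else is named, and a barrier is counted from the separated molecules. Concerning the order of the two barriers, the blind forecast that the methylthio member would have the lower barrier holds: the barrier in electronic energy above the separated molecules at ωB97M-V/def2-TZVP//B3LYP-D3(BJ)/def2-SVP in the gas phase for the methylthio member, -2.8 kcal/mol, is lower than that for the ethyl member, 1.1 kcal/mol. The blind forecast of 2.5 kcal/mol for the gap by which the methylthio member would lie below the other, both barriers taken in electronic energy above the separated molecules at ωB97M-V/def2-TZVP//B3LYP-D3(BJ)/def2-SVP in the gas phase, came out 1.4 kcal/mol too small, which counts as a hit. The barrier in electronic energy above the separated molecules at ωB97M-V/def2-TZVP//B3LYP-D3(BJ)/def2-SVP in the gas phase of the methylthio member lies 3.9 kcal/mol below that of the ethyl member.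

I turn to the two transition states. The bond orders are of Wiberg's kind, in the IAO basis, at B3LYP-D3(BJ)/def2-SVP. The group stands on C8. The bond I ask about next is C5-C8. The share of its change in bond order that C5-C8 has made at the transition state of the ethyl member, 16%, is larger than that at the transition state of the methylthio member, 10%. Then I go to the other end of the alkyne, where C4 meets the methylene end. The share of its change in bond order that C7-C4 has made at the transition state of the ethyl member, 24%, is larger than that at the transition state of the methylthio member, 18%. I put both forming bonds into one figure for each member. The mean share of their change in bond order that the two forming bonds have made at the transition state of the ethyl member, 20%, is larger than that at the transition state of the methylthio member, 14%. Where do these transition states lie on the path? The transition state is early in both members. How evenly do the two bonds change? The synchronicity at the transition state of the ethyl member, 0.81, is larger than that at the transition state of the methylthio member, 0.70. Where does each step end? The reaction energy in electronic energy between the separate, relaxed molecules of the two sides at ωB97M-V/def2-TZVP//B3LYP-D3(BJ)/def2-SVP in the gas phase for the ethyl member, -83.2 kcal/mol, is higher than that for the methylthio member, -85.9 kcal/mol. One pair of barriers remains. The barrier in electronic energy above the separated molecules at B3LYP-D3(BJ)/def2-SVP in the gas phase for the ethyl member, -1.2 kcal/mol, is higher than that for the methylthio member, -5.1 kcal/mol.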